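`COC(=O)[c:4]1[n:1][n:3][n:2](-c2cccc(OC)c2)[n:7]1`

Which bonds have to be broken here, and which made? Look for C4-N1 and N2-N3 in this drawing: `COC(=O)[c:4]1[n:1][n:3][n:2](-c2cccc(OC)c2)[n:7]1>>COC(=O)[C:4]#[N+:7][N-:2]c1cccc(OC)c1.[N:1]#[N:3]`. The step drawn here, read from left to right, is a loss of dinitrogen from a 2-substituted tetrazole to a nitrile imine.

What stands on the left? One molecule, `COC(=O)[c:4]1[n:1][n:3][n:2](-c2cccc(OC)c2)[n:7]1`, with a five-membered ring of one carbon and four nitrogens. Walk round that ring once and you meet C4, N1, N3, N2 and N7 in turn. What sits on it? C4, the ring's only carbon, carries a methyl ester group, joined through the ester's carbonyl carbon. N2 carries a phenyl group, and that phenyl group has a methoxy group meta to N2.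

Now cut. C4-N1 breaks and N2-N3 breaks, and you are holding two fragments. What stands on the right? Two molecules. One is `[N:1]#[N:3]`, dinitrogen, made of N1 and N3 alone. The other is `COC(=O)[C:4]#[N+:7][N-:2]c1cccc(OC)c1`, an open chain running from C4 through N7 to N2. Its formal charges are plus on N7 and minus on N2.

And which bonds are new? Count the pairs of atoms, and you find none joined on the right that was apart on the left. What is new is how two of the old ring bonds are drawn: C4-N7 and N3-N1 each stand as a triple bond on the product side.

A single level serves throughout, B3LYP-D3(BJ)/def2-SVP in the gas phase, for geometries and harmonic frequencies too; in this class one molecule becomes two; a reaction energy here is the product side's energy less the reactant side's, taken between the separate, relaxed molecules of the two sides; free energies are for ideal gases at 298.15 K, each species at 1 atm. A correction of -16.1 kcal/mol leads from this step's reaction energy of 18.5 kcal/mol in electronic energy to 2.4 kcal/mol in free energy. By itself the entropy term is -13.1 kcal/mol: each of the two products has translation and rotation of its own, where the one reactant had a single share; the remaining -3.0 kcal/mol of the correction comes from zero-point energy and thermal enthalpy. For the 8,144 computed steps of whatever class in which one molecule becomes two, the largest with 24 non-hydrogen atoms, the median of the corrections is -15.1 kcal/mol and four in five fall between -17.1 kcal/mol and -13.3 kcal/mol; for a similar step of a class not counted here: take 15.1 kcal/mol off its electronic reaction energy; margin 2.0 kcal/mol. The margin is too narrow for some kinds of splitting, though, which take off about 18 kcal/mol. In this class by itself 274 steps are counted: a median correction of -16.5 kcal/mol, with four in five from -17.2 kcal/mol to -15.7 kcal/mol; this step's own correction lies inside that range. With the class known, take 16.5 kcal/mol off a further step's electronic reaction energy to get the one in free energy, with a margin of 0.8 kcal/mol, as far as that range reaches from the median; it is the correction's spread that the margin measures: how accurate the reaction energy is at this level is another matter. On this step, by the count of molecules alone, 18.5 kcal/mol less 15.1 kcal/mol gives 3.4 kcal/mol, 1.0 kcal/mol from the computed 2.4 kcal/mol: inside the count's margin of 2.0 kcal/mol. By the class's rule the estimate is 18.5 kcal/mol less 16.5 kcal/mol, or 2.0 kcal/mol: a gap of 0.4 kcal/mol to the computed 2.4 kcal/mol, inside that rule's margin of 0.8 kcal/mol; here the class's rule comes nearer.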